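Question: how high is the barrier of this step, and how does the figure vary with the kind of energy and with the starting point of the count?

In the reaction `Fc1c(F)c(F)c([S@:2](=[O:8])[S:1][CH:3]2CCCC2)c(F)c1F>>Fc1c(F)c(F)c([S:2][OH:8])c(F)c1F.C1CC[C:3](=[S:1])C1`, S2 carries a pentafluorophenyl ring and the double-bonded oxygen O8 and is joined to S1, and S1 sits on C3, a carbon of a cyclopentane ring that bears H3. Read from left to right, H3-O8 forms, and H3-C3 and S1-S2 break. C3-S1 rises to a double bond, and S2-O8 drops to a single bond. The step drawn here, read from left to right, is a syn elimination of a thiosulfinate over five centres, giving a thiocarbonyl compound and a sulfenic acid. At the transition state the reacting atoms form a ring of five atoms.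

Three things are open. How high is the saddle point? What happens to that figure as one kind of energy replaces another? From which point is the climb counted?

The answer needs a convention: unless something else is named, an energy here is an electronic energy at ωB97M-V/def2-TZVP on geometries from B3LYP-D3(BJ)/def2-SVP in the gas phase and a barrier is counted from the reactant at its lowest located minimum. On that footing the answer begins with a barrier of 27.0 kcal/mol at ωB97M-V/def2-TZVP//B3LYP-D3(BJ)/def2-SVP in the gas phase, in electronic energy, above the reactant at its lowest located minimum.

Zero-point energy is the vibrational energy that a molecule keeps even in its lowest vibrational state. With this term included, the step carries a barrier of 23.1 kcal/mol at ωB97M-V/def2-TZVP//B3LYP-D3(BJ)/def2-SVP in the gas phase, in electronic energy with zero-point energy, above the reactant at its lowest located minimum. Enthalpy comes next, with a barrier of 23.0 kcal/mol at ωB97M-V/def2-TZVP//B3LYP-D3(BJ)/def2-SVP in the gas phase, in enthalpy, above the reactant at its lowest located minimum. The move to free energy brings a barrier of 23.5 kcal/mol at ωB97M-V/def2-TZVP//B3LYP-D3(BJ)/def2-SVP in the gas phase, in free energy (harmonic, 1 atm), above the reactant at its lowest located minimum. Treating the low modes after Grimme leads to a barrier of 23.4 kcal/mol at ωB97M-V/def2-TZVP//B3LYP-D3(BJ)/def2-SVP in the gas phase, in free energy (low modes after Grimme, 1 atm), above the reactant at its lowest located minimum. With the other standard state, the calculation returns a barrier of 23.5 kcal/mol at ωB97M-V/def2-TZVP//B3LYP-D3(BJ)/def2-SVP in the gas phase, in free energy (harmonic, 1 M), above the reactant at its lowest located minimum and a barrier of 23.4 kcal/mol at ωB97M-V/def2-TZVP//B3LYP-D3(BJ)/def2-SVP in the gas phase, in free energy (low modes after Grimme, 1 M), above the reactant at its lowest located minimum.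

Now the starting point. The left side of the reaction holds one molecule, so no pair of partners enters the count. All the figures so far start at the reactant at its lowest located minimum. A second starting point is the minimum at the reactant end of the path. The calculation has a barrier of 25.2 kcal/mol at ωB97M-V/def2-TZVP//B3LYP-D3(BJ)/def2-SVP in the gas phase, in electronic energy, above the minimum at the reactant end of the path.

Where does the step lead? The step has a reaction energy of -2.6 kcal/mol at ωB97M-V/def2-TZVP//B3LYP-D3(BJ)/def2-SVP in the gas phase, in electronic energy, between the minima at the two ends of the path. It also has a reaction energy of -11.4 kcal/mol at B3LYP-D3(BJ)/def2-SVP in the gas phase, in electronic energy, between the minima at the two ends of the path.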